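`c1ccc([C:9]#[N+:8][N-:2][C:3](c2ccoc2)=[O:6])cc1`

A phenyl group sits on C9 and a furan ring sits on C3, joined there through a ring carbon that does not touch the furan oxygen: `c1ccc([C:9]#[N+:8][N-:2][C:3](c2ccoc2)=[O:6])cc1>>c1ccc(-[c:9]2[o:6][c:3](-c3ccoc3)[n:2][n:8]2)cc1`. The step drawn here, read from left to right, is a ring closure of an N-acyl nitrile imine to a 1,3,4-oxadiazole.

Read the left-hand side along its chain. The phenyl ring is bonded to C9, C9 is triple-bonded to N8, N8 is bonded to N2, and N2 is bonded to C3, the carbon of a carbonyl group whose oxygen is O6. The formal charges stand next to each other: plus on N8, minus on N2. The chain of five atoms therefore has C9 at one end and O6 at the other, and these two ends are the pair that join. Neither end carries a hydrogen, and no atom enters or leaves: reactant and product are isomers, and the phenyl ring and the furan ring are drawn unchanged on both sides.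

The new bond is C9-O6, the one bond that forms, and no bond breaks. Three drawn bonds change their order. N2-C3, a single bond on the left, rises to a double bond in the usual drawing of the product with alternating bonds. C3-O6, the carbonyl double bond, drops to a single bond. C9-N8 goes from a triple bond to a double bond. The bond between the two nitrogens is drawn single on both sides. The product has a five-membered ring made of C9, N8, N2, C3 and O6, with no formal charges left; O6 bridges the carbon that bears the phenyl group and the carbon that bears the furan ring.

Counted from the reactant at its lowest located minimum: electronic energies, gas phase, geometries from B3LYP-D3(BJ)/def2-SVP throughout. Between B3LYP-D3(BJ)/def2-SVP and ωB97M-V/def2-TZVP this step's barrier moves by -1.3 kcal/mol: from 6.5 kcal/mol to 5.2 kcal/mol. In its class, 44 steps computed alike, the same change comes to -1.4 kcal/mol in the median and to between -2.2 kcal/mol and -1.3 kcal/mol in eight of ten: this step lies at the upper edge of that span. A next step of this class computed alike: its barrier at B3LYP-D3(BJ)/def2-SVP plus the class's median, give or take 0.8 kcal/mol, is what to expect at ωB97M-V/def2-TZVP: it held in eight of ten or more of these steps. Tried on this step: 5.1 kcal/mol expected, 5.2 kcal/mol found at ωB97M-V/def2-TZVP: off by 0.1 kcal/mol, inside the allowance.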